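What sits around the reacting atoms? The ring of `CC(=O)[C:8]1=[C:7](C)[C:6](=O)[C:3](=[O:5])[O:1]1` has five atoms: O1, C3, C6, C7 and C8. C3 stands between O1 and C6 and carries O5 as its carbonyl oxygen. C6 carries a carbonyl oxygen of its own. C7 bears a methyl group, and C8 bears an acetyl group.

What does the step do to these atoms? The reaction as drawn is `CC(=O)[C:8]1=[C:7](C)[C:6](=O)[C:3](=[O:5])[O:1]1>>CC(=O)[C:8]([C:7](C)=[C:6]=O)=[O:1].[C-:3]#[O+:5]`. As drawn, from left to right, this step is a loss of carbon monoxide from a furan-2,3-dione to an alpha-oxoketene. O1-C3 breaks and C3-C6 breaks. C3 leaves with O5 as `[C-]#[O+]`, and `CC(=O)C(=O)C(C)=C=O` remains.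

What should this cost, and what should it give back? The forecaster reasoned that the C3-C6 link would be weak. The forecaster reasoned that two sigma bonds would break in one step and that the forming triple bond and ketene pi system would compensate only in part at the saddle point. For the two ends of the path, the forecaster expected the strong triple bond to be offset by a less stable ketene and a free diatomic. The forecaster concluded that the reaction would be close to thermoneutral and very slightly uphill.

How high is the barrier, then? What follows is electronic energy at ωB97M-V/def2-TZVP on geometries from B3LYP-D3(BJ)/def2-SVP in the gas phase wherever nothing else is named, with each barrier counted from the minimum at the reactant end of the path. The climb from `CC(=O)C1=C(C)C(=O)C(=O)O1` comes out in the calculation as a 32.4 kcal/mol barrier in electronic energy above the minimum at the reactant end of the path at ωB97M-V/def2-TZVP//B3LYP-D3(BJ)/def2-SVP in the gas phase. On the height of the saddle point, the blind forecast of 33.0 kcal/mol for the barrier in electronic energy above the minimum at the reactant end of the path at ωB97M-V/def2-TZVP//B3LYP-D3(BJ)/def2-SVP in the gas phase came out 0.6 kcal/mol too high, which counts as a hit.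

What becomes of that figure in other kinds of energy? Zero-point energy brings a 29.9 kcal/mol barrier in electronic energy with zero-point energy above the minimum at the reactant end of the path at ωB97M-V/def2-TZVP//B3LYP-D3(BJ)/def2-SVP in the gas phase. Enthalpy gives a 30.5 kcal/mol barrier in enthalpy above the minimum at the reactant end of the path at ωB97M-V/def2-TZVP//B3LYP-D3(BJ)/def2-SVP in the gas phase. The free energy of activation is the free-energy difference between the saddle point and the reactant minimum, the quantity that enters a rate expression. The harmonic treatment gives a 28.1 kcal/mol barrier in free energy (harmonic, 1 atm) above the minimum at the reactant end of the path at ωB97M-V/def2-TZVP//B3LYP-D3(BJ)/def2-SVP in the gas phase. Treating the low modes separately gives a 28.9 kcal/mol barrier in free energy (low modes after Grimme, 1 atm) above the minimum at the reactant end of the path at ωB97M-V/def2-TZVP//B3LYP-D3(BJ)/def2-SVP in the gas phase. A change of standard state brings a 28.9 kcal/mol barrier in free energy (low modes after Grimme, 1 M) above the minimum at the reactant end of the path at ωB97M-V/def2-TZVP//B3LYP-D3(BJ)/def2-SVP in the gas phase.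

What do other levels give for the same structures? On the geometries optimised at B3LYP-D3(BJ)/def2-SVP, the saddle point's and those of the minima on both sides, the barrier in electronic energy above the minimum at the reactant end of the path in the gas phase comes to 32.8 kcal/mol at B3LYP-D3(BJ)/def2-SVP, 31.8 kcal/mol at B3LYP/6-31G(d), 39.7 kcal/mol at PBE0-D3(BJ)/def2-SVP, 34.7 kcal/mol at ωB97X-D/def2-TZVP and 32.4 kcal/mol at ωB97M-V/def2-TZVP.

And with a continuum around the molecule? Going from the gas phase to the SMD (solvation model based on density) continuum model of acetonitrile at B3LYP-D3(BJ)/def2-SVP, in electronic energy, raises the barrier, counted from the minimum at the reactant end of the path, by 4.8 kcal/mol.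

Where does the step lead? It shows a 21.7 kcal/mol reaction energy in electronic energy between the minima at the two ends of the path at B3LYP-D3(BJ)/def2-SVP in the gas phase. It also shows a 15.0 kcal/mol reaction energy in electronic energy between the minima at the two ends of the path at ωB97M-V/def2-TZVP//B3LYP-D3(BJ)/def2-SVP in the gas phase. The blind forecast of 2.0 kcal/mol for the reaction energy in electronic energy between the minima at the two ends of the path at ωB97M-V/def2-TZVP//B3LYP-D3(BJ)/def2-SVP in the gas phase came out 13.0 kcal/mol too low.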